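In `N[CH:6]=[CH2:4].C=[C:9]=[N:8][CH2:1]C(N)=O>>C=[C:9](/[N:8]=[CH:1]\C(N)=O)[CH:6](N)[CH3:4]`, two bonds have to form, C4-H1 and C6-C9, and one has to break, C1-H1. The hydrogen H1 leaves C1 and ends on C4, the carbon of the alkene that carries no amino group. C6, the carbon that does carry it, gains C9 as a new neighbour.

Three further bonds change their order in the drawing. C6-C4 drops to a single bond. C9-N8 drops to a single bond as well. C1-N8 rises to a double bond. The amide group stays on C1 and the amino group stays on C6.

How are these changes linked at the saddle point? In the calculation, the reacting atoms C1, H1, C4, C6, C9 and N8 form a ring of six atoms there.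

That saddle point and the minima on both sides were optimised at B3LYP-D3(BJ)/def2-SVP, and every other level here is a single point on those geometries. How high is the barrier of this step, and how far does the number differ from level to level? Both questions stay open until the energies come in.

Unless something else is named, an energy here is an electronic energy at B3LYP-D3(BJ)/def2-SVP in the gas phase, and a barrier is counted from the separated molecules.

What does going to B3LYP/def2-SVP do to the barrier?

Set against B3LYP-D3(BJ)/def2-SVP, B3LYP/def2-SVP//B3LYP-D3(BJ)/def2-SVP raises the barrier, counted from the separated molecules, by 8.9 kcal/mol, both in electronic energy in the gas phase.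

And what does going to ωB97M-V/def2-TZVP do, a level with another functional and another basis set?

Set against B3LYP-D3(BJ)/def2-SVP, ωB97M-V/def2-TZVP//B3LYP-D3(BJ)/def2-SVP raises the barrier, counted from the separated molecules, by 13.2 kcal/mol, both in electronic energy in the gas phase.

With both shifts settled, what remains is the size of the barrier itself.

The barrier in electronic energy above the separated molecules in the gas phase, always with the saddle point and the minima on both sides as optimised at B3LYP-D3(BJ)/def2-SVP, comes to 20.0 kcal/mol at B3LYP-D3(BJ)/def2-SVP, 28.9 kcal/mol at B3LYP/def2-SVP and 33.2 kcal/mol at ωB97M-V/def2-TZVP.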